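`CCO[C@H:1]1[O:5][CH:2]=[C:6]1C`

An ethoxy group and a hydrogen sit on C1, a methyl group sits on C6, and one hydrogen sits on C2, while O5 is bonded to both C1 and C2. The reaction as drawn is `CCO[C@H:1]1[O:5][CH:2]=[C:6]1C>>CCO/[CH:1]=[C:6](\C)[CH:2]=[O:5]`. The ring of the reactant has four members. The step drawn here, read from left to right, is a four-electron ring opening of a 2H-oxete.

Reading the two sides against each other, O5-C1 breaks, C6-C1 rises to a double bond, O5-C2 rises to a double bond, and C2-C6 drops to a single bond. The ethoxy group remains on C1 and the methyl group remains on C6. Several questions stay open at this stage. How far has the breaking bond stretched at the transition state? How far have the other three bonds shifted in order by then? Does the ring oxygen gather charge as it parts from C1? And how high is the barrier?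

Take the breaking bond. The calculation sets O5-C1 measuring 1.50 Å at the reactant end of the path against O5-C1 measuring 1.99 Å at the transition state. By bond order is meant the Wiberg bond order in the IAO basis, by charge the IAO charge, at B3LYP-D3(BJ)/def2-SVP. The saddle point has a bond order of 0.44 for O5-C1 at the transition state, and O5-C1 stands at 53% of its change in bond order. Of the two bonds that end as double bonds, the same structure shows a bond order of 1.33 for O5-C2 and a bond order of 1.12 for C6-C1. The remaining bond has a bond order of 1.53 for C2-C6.

Now the charge on the two atoms that separate. Computed charges place O5 with a charge of -0.42 e at the reactant end of the path beside O5 with a charge of -0.49 e at the transition state. The partner atom of that bond has C1 with a charge of 0.29 e at the reactant end of the path beside C1 with a charge of 0.26 e at the transition state.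

Where does this structure lie between reactant and product? The saddle point is central, and the path runs in one stage.

The energies come next. The level is ωB97M-V/def2-TZVP//B3LYP-D3(BJ)/def2-SVP in the gas phase and the energies are given in electronic energy, unless something else is named; a barrier is counted from the reactant at its lowest located minimum. For the climb to the saddle point, the calculation arrives at a 14.8 kcal/mol barrier in electronic energy above the reactant at its lowest located minimum at ωB97M-V/def2-TZVP//B3LYP-D3(BJ)/def2-SVP in the gas phase. Where does the step end? Its two sides are separated by a reaction energy of -27.0 kcal/mol in electronic energy between the separate, relaxed molecules of the two sides at ωB97M-V/def2-TZVP//B3LYP-D3(BJ)/def2-SVP in the gas phase.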